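`c1csc([C:8]#[N+:2][O-:3])c1.CC(=O)O[CH:5]=[CH2:4]`

Let us begin with the ring of five reacting atoms at the saddle point: C8, N2, O3, C5 and C4. We put the whole step on the board, with those labels on it: `c1csc([C:8]#[N+:2][O-:3])c1.CC(=O)O[CH:5]=[CH2:4]>>CC(=O)O[C@@H:5]1[O:3][N:2]=[C:8](c2cccs2)[CH2:4]1`. The step drawn here, read from left to right, is a 1,3-dipolar cycloaddition of a nitrile oxide to an alkene.

We read the left side. In one molecule C8 carries the thiophene ring and is drawn triply bonded to N2, which bears a positive formal charge, and N2 holds O3, which bears a negative one. In the other molecule C5 carries the acetate oxygen and is doubly bonded to the terminal carbon C4. On the right the same atoms stand in a drawn five-membered ring: C8 is joined to C4, C4 to C5, C5 to O3, O3 to N2, and N2 back to C8. Two bonds form, C8-C4 and O3-C5. C4-C5 drops to a single bond, and C8-N2 is drawn double on the right. The thiophene ring stays on C8 and the acetoxy group on C5.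

How high does the saddle point stand above the two separated molecules? How far apart do the barriers at different levels of theory lie for this one saddle point? And what does each level give for the energy of the whole step?

The saddle point and the minima on both sides come from an optimisation at B3LYP-D3(BJ)/def2-SVP in gas phase, and every other level on the board is a single point on those same structures. For the energies, unless the sentence names something else, read every energy as electronic energy at B3LYP-D3(BJ)/def2-SVP in the gas phase and every barrier as measured from the separated molecules.

The geometry's own level gives a 9.6 kcal/mol barrier at B3LYP-D3(BJ)/def2-SVP in the gas phase, in electronic energy, above the separated molecules. We write beside it a 12.6 kcal/mol barrier at M06-2X/6-31G(d)//B3LYP-D3(BJ)/def2-SVP in the gas phase, in electronic energy, above the separated molecules. The next entry on the board is a 12.8 kcal/mol barrier at PBE0-D3(BJ)/def2-TZVP//B3LYP-D3(BJ)/def2-SVP in the gas phase, in electronic energy, above the separated molecules. Then comes a 15.0 kcal/mol barrier at ωB97X-D/6-311+G(d,p)//B3LYP-D3(BJ)/def2-SVP in the gas phase, in electronic energy, above the separated molecules.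

Now the whole step, from the separated molecules on the left to the ring on the right. The geometry's own level assigns it a -47.9 kcal/mol reaction energy at B3LYP-D3(BJ)/def2-SVP in the gas phase, in electronic energy, between the separate, relaxed molecules of the two sides. We note a -58.8 kcal/mol reaction energy at M06-2X/6-31G(d)//B3LYP-D3(BJ)/def2-SVP in the gas phase, in electronic energy, between the separate, relaxed molecules of the two sides for the same step. Next to that stands a -52.6 kcal/mol reaction energy at PBE0-D3(BJ)/def2-TZVP//B3LYP-D3(BJ)/def2-SVP in the gas phase, in electronic energy, between the separate, relaxed molecules of the two sides. The last entry on this line is a -52.5 kcal/mol reaction energy at ωB97X-D/6-311+G(d,p)//B3LYP-D3(BJ)/def2-SVP in the gas phase, in electronic energy, between the separate, relaxed molecules of the two sides.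

Now back to the barriers, level by level. From B3LYP-D3(BJ)/def2-SVP to M06-2X/6-31G(d)//B3LYP-D3(BJ)/def2-SVP the barrier, counted from the separated molecules, rises by 3.0 kcal/mol; both barriers are in electronic energy in the gas phase. Taking the next level on the board, from B3LYP-D3(BJ)/def2-SVP to PBE0-D3(BJ)/def2-TZVP//B3LYP-D3(BJ)/def2-SVP the barrier, counted from the separated molecules, rises by 3.2 kcal/mol; both barriers are in electronic energy in the gas phase. And for the third single point, from B3LYP-D3(BJ)/def2-SVP to ωB97X-D/6-311+G(d,p)//B3LYP-D3(BJ)/def2-SVP the barrier, counted from the separated molecules, rises by 5.4 kcal/mol; both barriers are in electronic energy in the gas phase.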